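Read as drawn, the reactant `CC(C)[CH2:8][S:3][S@:6](=[O:1])C(C)C` carries two isopropyl groups: one stands on C8, the methylene carbon joined to S3, and the other stands on S6, which also bears O1 and is joined to S3. The step is written `CC(C)[CH2:8][S:3][S@@:6](C(C)C)=[O:1]>>CC(C)[CH:8]=[S:3].CC(C)[S:6][OH:1]`. The step drawn here, read from left to right, is a syn elimination of a thiosulfinate over five centres, giving a thiocarbonyl compound and a sulfenic acid. Across the arrow, H8-O1 forms, H8-C8 breaks and S3-S6 breaks, while C8-S3 rises to a double bond and S6-O1 drops to a single bond. At the transition state the reacting atoms form a ring of five atoms.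

The forecaster reasoned that the sulfur-sulfur bond was weak and that the sulfinyl oxygen weakened it further, which should ease its cleavage. It expected the hydrogen on C8 to have no special activation. It also expected the isopropyl branch to lend the forming carbon-sulfur double bond some stabilization. The forecaster judged the basicity of the sulfinyl oxygen to be moderate. The cyclic arrangement was thought to hamper the hydrogen transfer somewhat, and the barrier was expected to lie below that of a simple bond homolysis. For the whole step, the forecaster reasoned that a strong carbon-hydrogen bond and a weak sulfur-sulfur bond would be traded for an oxygen-hydrogen bond and a poor carbon-sulfur pi bond. It expected no new sigma framework, so the step should be uphill in electronic energy.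

For what follows, here the level is ωB97M-V/def2-TZVP//B3LYP-D3(BJ)/def2-SVP in the gas phase, energies are told in electronic energy and a barrier is measured from the reactant at its lowest located minimum, save where something else is named. The calculation gives a 27.6 kcal/mol barrier at ωB97M-V/def2-TZVP//B3LYP-D3(BJ)/def2-SVP in the gas phase, in electronic energy, above the reactant at its lowest located minimum. The blind forecast of 30.0 kcal/mol for the barrier in electronic energy above the reactant at its lowest located minimum at ωB97M-V/def2-TZVP//B3LYP-D3(BJ)/def2-SVP in the gas phase was 2.4 kcal/mol too high. A second starting point lies on the path itself, and from there the count comes to a 27.1 kcal/mol barrier at ωB97M-V/def2-TZVP//B3LYP-D3(BJ)/def2-SVP in the gas phase, in electronic energy, above the minimum at the reactant end of the path.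

The next question concerns the level of theory, with the structures left untouched. The barrier in electronic energy above the reactant at its lowest located minimum in the gas phase, always with the saddle point and the minima on both sides as optimised at B3LYP-D3(BJ)/def2-SVP, comes to 18.4 kcal/mol at B3LYP-D3(BJ)/def2-SVP, 24.8 kcal/mol at B3LYP-D3(BJ)/def2-TZVP, 22.9 kcal/mol at ωB97X-D/6-311+G(d,p), 20.9 kcal/mol at ωB97X-D/def2-SVP and 27.6 kcal/mol at ωB97M-V/def2-TZVP. The same barriers can also be read as shifts from the level that produced the geometries. With B3LYP-D3(BJ)/def2-SVP as the reference, ωB97X-D/def2-SVP//B3LYP-D3(BJ)/def2-SVP gives a barrier, counted from the reactant at its lowest located minimum, that is 2.5 kcal/mol higher, in electronic energy in the gas phase. Likewise, with B3LYP-D3(BJ)/def2-SVP as the reference, ωB97X-D/6-311+G(d,p)//B3LYP-D3(BJ)/def2-SVP gives a barrier, counted from the reactant at its lowest located minimum, that is 4.5 kcal/mol higher, in electronic energy in the gas phase. In the third comparison, with B3LYP-D3(BJ)/def2-SVP as the reference, B3LYP-D3(BJ)/def2-TZVP//B3LYP-D3(BJ)/def2-SVP gives a barrier, counted from the reactant at its lowest located minimum, that is 6.4 kcal/mol higher, in electronic energy in the gas phase.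

The path ends with a 16.3 kcal/mol reaction energy at ωB97M-V/def2-TZVP//B3LYP-D3(BJ)/def2-SVP in the gas phase, in electronic energy, between the minima at the two ends of the path. The calculation also reports an 8.7 kcal/mol reaction energy at B3LYP-D3(BJ)/def2-SVP in the gas phase, in electronic energy, between the minima at the two ends of the path. Full separation brings a 21.2 kcal/mol reaction energy at ωB97M-V/def2-TZVP//B3LYP-D3(BJ)/def2-SVP in the gas phase, in electronic energy, between the separate, relaxed molecules of the two sides. The blind forecast of 18.0 kcal/mol for the reaction energy in electronic energy between the separate, relaxed molecules of the two sides at ωB97M-V/def2-TZVP//B3LYP-D3(BJ)/def2-SVP in the gas phase was 3.2 kcal/mol too low.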